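`C/[N+:1]([O-:5])=[CH:3]/c1ccccc1F.CS[C:9]#[C:6]C`

How do I follow this reaction from the two starting molecules to the ring, bond by bond, and how high is the climb on the way?

Start with the bonds that have to be made and broken. Two bonds form, C3-C6 and O5-C9, and no bond breaks as drawn. C3-N1 drops to a single bond, and C6-C9 drops from a triple to a double bond. Here is the reaction as drawn: `C/[N+:1]([O-:5])=[CH:3]/c1ccccc1F.CS[C:9]#[C:6]C>>CS[C:9]1=[C:6](C)[C@H:3](c2ccccc2F)[N:1](C)[O:5]1`.

As drawn, from left to right, this step is a 1,3-dipolar cycloaddition of a nitrone to an alkyne.

Now read the left-hand molecule atom by atom. N1 carries the positive formal charge, a methyl group and O5, and O5 carries the negative formal charge. N1 is double-bonded to C3, and C3 holds one hydrogen and a benzene ring with a fluorine next to the point of attachment. In the second molecule, C6 and C9 are the two carbons of the triple bond. C6 bears a methyl group, and C9 bears a sulfur that carries a methyl group.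

The two ends of the chain C3, N1, O5 meet the two ends of C6-C9, so keep four atoms in view: C3 and C6 on one side, O5 and C9 on the other. The drawn product holds a five-membered ring, and both formal charges are gone. Walking round that ring gives O5, N1, C3, C6, C9 and back to O5.

A word on the numbers for the walk along the path: unless the sentence names something else, read every energy as electronic energy at B3LYP-D3(BJ)/def2-SVP in the gas phase and every barrier as measured from the complex of the two partners. Also, the charges are IAO charges and the bond orders are of Wiberg's kind, in the IAO basis.

Look at the pairs C3 and C6, O5 and C9. At 24% of the stretch of the path in which the bonds change, the electronic energy at B3LYP-D3(BJ)/def2-SVP in the gas phase is 20.2 kcal/mol above the complex of the two partners, with C3-C6 at 2.38 Å (bond order 0.16), O5-C9 at 2.34 Å (0.15).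

Where does the transition state lie? The transition state lies at 41% of the stretch of the path in which the bonds change. There the reacting atoms form a ring of five atoms: N1, C3, C6, C9 and O5.

How high does that transition state stand? The climb comes out as a barrier of 23.2 kcal/mol above the complex of the two partners, in electronic energy at B3LYP-D3(BJ)/def2-SVP in the gas phase, and right beside it stands a barrier of 24.4 kcal/mol above the complex of the two partners, in electronic energy at ωB97M-V/def2-TZVP//B3LYP-D3(BJ)/def2-SVP in the gas phase.

How far have the two forming bonds come at that point? At the transition state the two forming bonds stand, on average, at 33% of their change in bond order; under 40% counts as early and over 60% as late, so it is early; the per cent of the stretch measures something else, the place on the way.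

Along the path the bonds change in one stage.

Turn once more to C3-C6 and O5-C9. At 98% of the stretch of the path in which the bonds change, the electronic energy at B3LYP-D3(BJ)/def2-SVP in the gas phase is 18.7 kcal/mol below the complex of the two partners, with C3-C6 at 1.56 Å (bond order 0.93), O5-C9 at 1.48 Å (0.94).

From the point at 98% of that stretch the energy has 11.6 kcal/mol yet to fall to the minimum at the product end of the path. The step as a whole has a reaction energy of -30.3 kcal/mol between the minima at the two ends of the path, in electronic energy at B3LYP-D3(BJ)/def2-SVP in the gas phase.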